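`C[C@@H:4](C1CC1)/[CH:2]=[CH:5]\[CH:7]=[CH2:3]`

Start with C4 in `C[C@@H:4](C1CC1)/[CH:2]=[CH:5]\[CH:7]=[CH2:3]`. It is a saturated carbon carrying H4, a methyl group, a cyclopropyl ring and the chain through C2. Along that chain, C2 is doubly bonded to C5, C5 is singly bonded to C7, and C7 is doubly bonded to the terminal methylene carbon C3. The C2-C5 double bond is drawn cis, with C4 and C7 on the same side. So the drawing is a diene with a saturated carbon on one end, and that carbon holds the hydrogen that can move. The two reactants, `[CH2:3]=[CH:7]/[CH:5]=[CH:2]\[C@@H:4](C)C1CC1` and `[CH2:3]=[CH:7]/[CH:5]=[CH:2]\[C@H:4](C)C1CC1`, are drawn with opposite configuration at C4. They are mirror images, and either enantiomer can take either of the two paths that follow.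

Written out for the EZ-alkenes path, the step is `C[C@@H:4](C1CC1)/[CH:2]=[CH:5]\[CH:7]=[CH2:3]>>C/[C:4](C1CC1)=[CH:2]\[CH:5]=[CH:7]/[CH3:3]`. H4 moves from C4 to C3 along the chain. H4-C3 forms and H4-C4 breaks. C4-C2 rises to a double bond, and C5-C7 rises to a double bond. C2-C5 drops to a single bond, and C7-C3 drops to a single bond.

Both paths change exactly these six bonds. The fork lies in the product. The EZ-alkenes path ends in `[CH3:3]/[CH:7]=[CH:5]\[CH:2]=[C:4](/C)C1CC1`, with the methyl group cis to C5 across the new double bond. The ZZ-alkenes path ends in `[CH3:3]/[CH:7]=[CH:5]\[CH:2]=[C:4](\C)C1CC1`, with the cyclopropyl ring cis to C5 across that bond.

The forecaster pictured one group on C4 tucked in toward the chain at the transition state. The forecaster reasoned that the ZZ-alkenes path would put the cyclopropyl ring in that inward slot and that the EZ-alkenes path would put the methyl group there. The forecaster mistakenly thought that the ring would brush against the hydrogens on C2 and C5, but these point outward, and the inward slot faces the C3 end of the chain. The forecaster judged that a methyl group would tolerate the slot at small cost. The forecaster thought that electronic effects would do little to separate the two paths. The forecaster expected that the EZ-alkenes path would have the lower barrier, and it guessed a size for the gap as well.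

What follows is electronic energy at ωB97M-V/def2-TZVP on geometries from B3LYP-D3(BJ)/def2-SVP in the gas phase wherever nothing else is named, with each barrier counted from the reactant at its lowest located minimum. For the ordering of the two barriers, the blind forecast that the EZ-alkenes path would have the lower barrier does not hold: the barrier in electronic energy above the reactant at its lowest located minimum at ωB97M-V/def2-TZVP//B3LYP-D3(BJ)/def2-SVP in the gas phase on the ZZ-alkenes path, 38.1 kcal/mol, is lower than that on the EZ-alkenes path, 39.5 kcal/mol. The blind forecast of 2.0 kcal/mol for the gap by which the EZ-alkenes path would lie below the other, both barriers taken in electronic energy above the reactant at its lowest located minimum at ωB97M-V/def2-TZVP//B3LYP-D3(BJ)/def2-SVP in the gas phase, came out 3.4 kcal/mol too large.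

Between the two transition states, the barrier in electronic energy above the reactant at its lowest located minimum at ωB97M-V/def2-TZVP//B3LYP-D3(BJ)/def2-SVP in the gas phase of the ZZ-alkenes path lies 1.4 kcal/mol below that of the EZ-alkenes path. The ZZ-alkenes path is favoured over the EZ-alkenes path, of the paths computed.

Now the transition states themselves, one question at a time. First the convention for the next few lines: by bond order is meant the Wiberg bond order in the IAO basis, by charge the IAO charge, at B3LYP-D3(BJ)/def2-SVP. Where does each saddle point sit between reactant and product? The transition state is central in both paths. Looking at H4 on the first path, H4-C4 and H4-C3 are about equally far along at the EZ-alkenes transition state. On the second path, H4-C4 and H4-C3 are about equally far along at the ZZ-alkenes transition state.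

What about the charges around the moving hydrogen, and the shares of bond change at its two carbons? The two paths are about the same in the share of its change in bond order that H4-C3 has made, the share of its change in bond order that H4-C4 has made, the charge on H4, the charge on C4 and the charge on C3, all at the transition state.

Next, the overall step from reactant to product: the reaction energy in electronic energy between the separate, relaxed molecules of the two sides at ωB97M-V/def2-TZVP//B3LYP-D3(BJ)/def2-SVP in the gas phase on the EZ-alkenes path, -3.3 kcal/mol, and that on the ZZ-alkenes path, -2.8 kcal/mol, are about the same.

Last comes the pair of barriers from the geometry step: the barrier in electronic energy above the reactant at its lowest located minimum at B3LYP-D3(BJ)/def2-SVP in the gas phase on the EZ-alkenes path, 35.9 kcal/mol, is higher than that on the ZZ-alkenes path, 34.3 kcal/mol.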